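A discussion of this case can begin with the frontier orbitals of two molecules: partner A is `O=C(/[CH:7]=[S+:9]/[O-:4])C(F)(F)F`, which bears O4, C7 and S9, and partner B is `[CH:6]#[C:1]CCCC`, which bears C1 and C6. In what follows, energies are given in electronic energy at B3LYP-D3(BJ)/def2-SVP in the gas phase and a barrier is counted from the complex of the two partners, unless something else is named. The calculation places the HOMO of partner A at -8.2 eV and the LUMO of partner A at -4.1 eV. Partner B has the HOMO of partner B at -7.3 eV and the LUMO of partner B at 1.1 eV. Which pairing of a filled orbital with an empty one lies closer in energy? The gap from the HOMO of partner A to the LUMO of partner B, 9.3 eV, is larger than the gap from the HOMO of partner B to the LUMO of partner A, 3.1 eV.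

The step under discussion is `O=C(C(F)(F)F)/[CH:7]=[S+:9]/[O-:4].CCCC[C:1]#[CH:6]>>CCCC[C:1]1=[CH:6][C@@H:7](C(=O)C(F)(F)F)[S:9][O:4]1`. The step drawn here, read from left to right, is a 1,3-dipolar cycloaddition of a sulfine (a thiocarbonyl oxide) to an alkyne. This sulfine has two forms, and this step starts from the one with the larger group on carbon across from the oxygen; its barrier and reaction energy count from that form alone. On the left, C7 is double-bonded to S9 and carries a hydrogen and a carbonyl group that bears the trifluoromethyl group. S9 holds O4 and the formal positive charge, O4 the formal negative charge. In the alkyne, C6 carries a hydrogen and C1 carries the butyl chain. The product is a five-membered ring of three carbons, one sulfur and one oxygen. Two bonds have to form, C7-C6 and O4-C1. C7-S9 drops to a single bond, and the triple bond C6-C1 becomes a double bond.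

How long are the two new bonds at the transition state, where the reacting atoms form a ring of five atoms? The optimised structure has lengths of 2.17 Å for C7-C6 and 2.19 Å for O4-C1 at the transition state. Against these stand C7-C6 at 1.52 Å at the product end of the path and O4-C1 at 1.36 Å. To follow the bonds further, the charges are IAO charges and the bond orders are of Wiberg's kind, in the IAO basis. How far has each new bond come? The bond order of C7-C6 at the transition state, 0.36, is larger than that of O4-C1, 0.28. C7-C6 has covered 36% of the way to its product bond order at the transition state, and O4-C1 has covered 26% of the way to its product bond order. What remains of the two multiple bonds at this point? The saddle point carries a C7-S9 bond order of 1.27 and a C6-C1 bond order of 2.44. Where does the structure lie between the two ends? The path runs in one stage. The two forming bonds have made 31% of their change in bond order on average at the transition state, and this is an early transition state. What motion carries the structure across the saddle point? The optimised structure has a single imaginary frequency of 438i cm-1, and of the stretching of the two forming bonds in the imaginary mode, C7-C6 makes up 59%.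

How high is this transition state? The climb comes out as a barrier of 18.4 kcal/mol above the complex of the two partners, in electronic energy at B3LYP-D3(BJ)/def2-SVP in the gas phase. What does it cost to bend each partner into shape? The electronic distortion energy of partner A at B3LYP-D3(BJ)/def2-SVP in the gas phase, 12.6 kcal/mol, is larger than that of partner B, 9.9 kcal/mol. Against that cost stands an electronic interaction energy of -13.0 kcal/mol between the two distorted partners at the transition state at B3LYP-D3(BJ)/def2-SVP in the gas phase. Where does the step end? The path closes with a -55.1 kcal/mol reaction energy between the minima at the two ends of the path, in electronic energy at B3LYP-D3(BJ)/def2-SVP in the gas phase. A basis as small as def2-SVP describes oxidised sulfur poorly. With the geometries unchanged, a better level, ωB97M-V/def2-TZVP, gives this step a barrier of 26.7 kcal/mol and a reaction energy of -47.7 kcal/mol.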